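The question is how high the barrier of the step `C=C/[CH:1]=[N+:2](/C)[CH2-:3].c1coc(C[C:8]#[CH:7])n1>>C=C[C@@H:1]1[N:2](C)[CH2:3][CH:7]=[C:8]1Cc1ncco1` stands, how long its two forming bonds are at the transition state, and where that transition state lies along the path.

The forecaster pictured the atoms C1, N2 and C3 as a three-atom dipole and the triple bond as a two-atom unit. The step drawn here, read from left to right, is a 1,3-dipolar cycloaddition of an azomethine ylide to an alkyne. Partner A is `C=C/[CH:1]=[N+:2](\[CH2-:3])C`, which bears C1, N2 and C3, and partner B is `[CH:7]#[C:8]Cc1ncco1`, which bears C7 and C8. In partner A, C1 carries the vinyl group, N2 carries the methyl group and C3 is a methylene end. In partner B, C7 is the terminal alkyne carbon and C8 carries the oxazolylmethyl group. Two new bonds must form, C1-C8 and C3-C7, and they close a five-membered ring in which C1-N2 drops to a single bond and C7-C8 drops to a double bond.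

The forecaster reasoned that an ylide with no withdrawing group should have a high-lying filled frontier orbital and should react readily even with an unactivated multiple bond. The forecaster judged the alkyne a simple terminal one that its oxazolylmethyl group would perturb only weakly. The forecaster expected a barrier set mainly by the distortion needed to bend the two partners toward the ring geometry. The forecaster reasoned that the forming bonds would stay far from their final lengths and that the partners would distort only modestly, so the transition state should lie early. The forecaster reasoned that the unsubstituted terminus C3 should be the most nucleophilic end of the ylide and that the bare terminal carbon C7 should be the easiest to reach. It reasoned that C3 and C7 should therefore approach closely, while the substituted pair C1 and C8 should stay apart. The forecaster expected C3-C7 to be the shorter forming bond and expected C1-C8 to be the longer one.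

What does the calculation give for the height of the step? Unless something else is named, an energy here is an enthalpy at ωB97M-V/def2-TZVP on geometries from B3LYP-D3(BJ)/def2-SVP in the gas phase and a barrier is counted from the complex of the two partners. Along the path the bonds change in one stage, and the transition state has a single imaginary frequency of 330i cm-1. The ring closure as a whole comes with a reaction energy of -74.0 kcal/mol at ωB97M-V/def2-TZVP//B3LYP-D3(BJ)/def2-SVP in the gas phase, in enthalpy, between the minima at the two ends of the path. The climb to the transition state comes out as a 6.4 kcal/mol barrier at ωB97M-V/def2-TZVP//B3LYP-D3(BJ)/def2-SVP in the gas phase, in enthalpy, above the complex of the two partners. The blind forecast of 13.0 kcal/mol for the barrier in enthalpy above the complex of the two partners at ωB97M-V/def2-TZVP//B3LYP-D3(BJ)/def2-SVP in the gas phase came out 6.6 kcal/mol too high.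

What does it cost to bring the partners into that geometry? The electronic distortion energy of partner B at B3LYP-D3(BJ)/def2-SVP in the gas phase, 8.0 kcal/mol, is larger than that of partner A, 6.0 kcal/mol. Against this stands an electronic interaction energy of -19.5 kcal/mol between the two distorted partners at the transition state at B3LYP-D3(BJ)/def2-SVP in the gas phase. On the orbital side, the gap from the HOMO of partner B to the LUMO of partner A at B3LYP-D3(BJ)/def2-SVP, 5.9 eV, is larger than the gap from the HOMO of partner A to the LUMO of partner B at B3LYP-D3(BJ)/def2-SVP, 4.0 eV.

How long are the two forming bonds at the saddle point? The optimised structure has C1-C8 at 2.64 Å at the transition state. The forecast of 2.45 Å for C1-C8 came out 0.19 Å too short. At the other end of the new ring the same structure has C3-C7 at 2.29 Å. The forecast of 2.25 Å for C3-C7 came out 0.04 Å too short, which counts as a hit. In the finished ring the two bonds have C1-C8 at 1.52 Å at the product end of the path and C3-C7 at 1.50 Å. The motion across the saddle point divides between them: C1-C8 makes up 29% of the stretching of the two forming bonds in the imaginary mode, and C3-C7 makes up 71% of the stretching of the two forming bonds in the imaginary mode.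

Where, then, does the transition state lie along the path? By bond order is meant the Wiberg bond order in the IAO basis, at B3LYP-D3(BJ)/def2-SVP. The forming bonds show a C1-C8 bond order of 0.16 at the transition state and a C3-C7 bond order of 0.28. The bonds within the partners show a C1-N2 bond order of 1.28, a C8-C7 bond order of 2.60 and an N2-C3 bond order of 1.33. C1-C8 has covered 15% of the way to its product bond order, and C3-C7 has covered 26% of the way to its product bond order. The pair has a synchronicity of 0.74 at the transition state. On average the two forming bonds stand at 21% of their change in bond order at the transition state. The blind forecast that the transition state would be early holds: the transition state is early.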